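Student: What happens when the methanethiolate meets this substrate?

Tutor: How close does the sulfur get to the carbon it attacks, and how high is the barrier? Look at the reaction as drawn: `c1cc(CC[C:8](=O)/[CH:5]=[CH:9]/CCc2ccccc2)ccc1.C[S-:6]>>[S:6](C)[C@@H:9](CCc1ccccc1)/[CH:5]=[C:8](\CCc1ccccc1)[O-]`.

As drawn, the step is a conjugate addition of a thiolate to an unsaturated carbonyl compound.

Read the two sides slowly. In the reactant, C5 and C9 share a double bond, C5 is bonded to the carbonyl carbon C8, and C8 carries the oxygen. C9 bears a chain of two methylene groups ending in a phenyl ring, and C8 bears the same chain. S6 carries a methyl group and the negative charge. In the product, the new bond C9-S6 forms, C5-C9 and the carbonyl bond fall to single bonds and C8-C5 becomes double, while the negative charge stands on the oxygen. The source of energies and coordinates is OrbMol v2 (a neural network potential). The potential imitates ωB97M-V/def2-TZVPD. Geometries and energies both include a correction from a small network trained on similar steps at the potential's target DFT level.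

How close are S6 and C9 at the transition state? The optimised structure has C9-S6 at 2.44 Å at the saddle point, against C9-S6 at 1.91 Å at the end of the path.

Now the bonds themselves. For these, bond orders (Wiberg) and charges were taken from GFN2-xTB. How far has each bond changed at the saddle point? The calculation returns C9-S6 with a bond order of 0.38 at the transition state, beside C5-C9 with a bond order of 1.50 and C8-C5 with a bond order of 1.23.

Which partner supplies the charge? The methanethiolate has given up electron density at the saddle point, and the substrate has taken up electron density at the transition state.

Now the energies. Gas-phase electronic energy is meant, measured from the complex of both partners.

How high is the climb? The calculation finds an activation barrier of 9.6 kcal/mol. And where does the step come out? The calculation puts it at a reaction energy of 6.0 kcal/mol, from start to end of the path. The barrier starts from a single arrangement and conformer of the partners, and a lower one is not ruled out. The saddle point lies below the separated partners.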